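The bonds to make in `Cl[C:6]#[N+:3][N-:4]c1ccccc1.Cl[C:1]#[CH:9]>>Cl[c:6]1[n:3][n:4](-c2ccccc2)[c:1](Cl)[cH:9]1` are C6-C9 and N4-C1, and the drawing marks no bond as broken outright. Start with the partner `Cl[C:6]#[N+:3][N-:4]c1ccccc1`. Its chain runs from a chlorine on C6, through a triple bond to N3, which carries the formal positive charge, and on to N4, which carries the formal negative charge and the phenyl ring. C6 and N4 are the two ends of that chain, with N3 between them. The other partner, `Cl[C:1]#[CH:9]`, has a triple bond between C1 and C9, with chlorine on C1 and hydrogen on C9. So C6 at one end of the chain ties to C9, and N4 at the other end ties to C1.

The product `Cl[c:6]1[n:3][n:4](-c2ccccc2)[c:1](Cl)[cH:9]1` holds a five-membered ring. Going round it, the atoms are C6, N3, N4, C1 and C9. C1 and C9 stay bonded to each other, and so do C6 and N3, and N3 and N4. Each chlorine stays on its carbon, and the phenyl ring stays on N4.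

As drawn, from left to right, this step is a 1,3-dipolar cycloaddition of a nitrile imine to an alkyne.

For the numbers that come next, the level is B3LYP-D3(BJ)/def2-SVP in the gas phase, the energies are given in electronic energy and a barrier is counted from the complex of the two partners, unless something else is named. The bond orders are of Wiberg's kind, in the IAO basis.

Two pairs of atoms are the ones to watch, C6 with C9 and N4 with C1. 2% of the way along the stretch of the path in which the bonds change, the electronic energy at B3LYP-D3(BJ)/def2-SVP in the gas phase lies 6.0 kcal/mol above the complex of the two partners; C6-C9 measures 2.57 Å (bond order 0.09), N4-C1 measures 2.75 Å (0.06).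

Where does the transition state lie on this stretch? The transition state is reached at 16% of the stretch of the path in which the bonds change.

How high is the barrier there? The climb comes out as a barrier of 7.1 kcal/mol at B3LYP-D3(BJ)/def2-SVP in the gas phase, in electronic energy, above the complex of the two partners. Beside it stands a barrier of 10.0 kcal/mol at ωB97M-V/def2-TZVP//B3LYP-D3(BJ)/def2-SVP in the gas phase, in electronic energy, above the complex of the two partners.

How far have C6-C9 and N4-C1 come at that point? Early or late is judged here by the bond orders: on average the two forming bonds have come 12% of their way at the transition state (early under 40%, late over 60%), which makes it early; the place on the way, in per cent of the stretch, is a second measure.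

The path has a single stage.

Now go on along the path, past the transition state, and read the same two pairs again, C6 with C9 and N4 with C1. 50% of the way along the stretch of the path in which the bonds change, the electronic energy at B3LYP-D3(BJ)/def2-SVP in the gas phase lies 12.4 kcal/mol below the complex of the two partners; C6-C9 measures 1.87 Å (bond order 0.74), N4-C1 measures 2.20 Å (0.48).

From the point at 50% of that stretch the energy has 98.1 kcal/mol yet to fall to the minimum at the product end of the path. The step as a whole comes with a reaction energy of -110.5 kcal/mol at B3LYP-D3(BJ)/def2-SVP in the gas phase, in electronic energy, between the minima at the two ends of the path.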